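All four paths start from the same pair of molecules, the diene `F[C:3]([CH:1]=[CH2:9])=[CH2:6]` and the aldehyde `O=C/[CH:2]=[CH:8]/c1ccco1`. Fluorine sits on C3, which is bonded to C1 and C6. The two methylene ends of the diene are C6 and C9. In the partner, C2 carries the aldehyde group and C8 carries the furan ring.

Whatever the route, two new carbon-carbon bonds form and a ring of six carbons closes. C1-C3 rises to a double bond, C9-C1 drops to a single bond, C3-C6 drops to a single bond and C8-C2 drops to a single bond. At each transition state the reacting atoms form a ring of six atoms, and the diene is s-cis.

The fork lies in which diene end meets which carbon of the aldehyde. On the two meta paths, C9-C8 and C6-C2 form: `F[C:3]([CH:1]=[CH2:9])=[CH2:6].O=C/[CH:2]=[CH:8]/c1ccco1>>O=C[C@H:2]1[CH2:6][C:3](F)=[CH:1][CH2:9][C@@H:8]1c1ccco1`. On the two para paths, C9-C2 and C6-C8 form: `F[C:3]([CH:1]=[CH2:9])=[CH2:6].O=C/[CH:2]=[CH:8]/c1ccco1>>O=C[C@@H:2]1[CH2:9][CH:1]=[C:3](F)[CH2:6][C@H:8]1c1ccco1`. Each pairing comes in an exo and an endo form, and that gives four named paths. Exo meta and endo meta end at the same drawn structure, `O=C[C@H]1CC(F)=CC[C@@H]1c1ccco1`, while the exo para product is drawn as `O=C[C@@H]1CC=C(F)C[C@H]1c1ccco1` and the endo para product as `O=C[C@H]1CC=C(F)C[C@@H]1c1ccco1`. These two para drawings are mirror images, and the hand is arbitrary, since each path gives both enantiomers of its product.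

Three questions are open. How close have the new bonds come at each transition state? How high is each barrier? Do the choice of ends and the choice of exo or endo separate the paths at all?

Take the bonds. The optimised structure for exo meta has lengths of 2.17 Å for C9-C8 and 2.26 Å for C6-C2 at the transition state of the exo meta path. For exo para it has lengths of 2.33 Å for C9-C2 and 2.12 Å for C6-C8 at the transition state of the exo para path. For endo meta it has lengths of 2.17 Å for C9-C8 and 2.27 Å for C6-C2 at the transition state of the endo meta path. For endo para it has lengths of 2.31 Å for C9-C2 and 2.16 Å for C6-C8 at the transition state of the endo para path.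

Now the energy. What follows is electronic energy at ωB97M-V/def2-TZVP on geometries from B3LYP-D3(BJ)/def2-SVP in the gas phase wherever nothing else is named, with each barrier counted from the separated molecules. The calculation gives a barrier on the exo meta path of 20.8 kcal/mol in electronic energy above the separated molecules at ωB97M-V/def2-TZVP//B3LYP-D3(BJ)/def2-SVP in the gas phase. Next comes a barrier on the exo para path of 19.6 kcal/mol in electronic energy above the separated molecules at ωB97M-V/def2-TZVP//B3LYP-D3(BJ)/def2-SVP in the gas phase. The endo pair starts with a barrier on the endo meta path of 19.9 kcal/mol in electronic energy above the separated molecules at ωB97M-V/def2-TZVP//B3LYP-D3(BJ)/def2-SVP in the gas phase. Then there is a barrier on the endo para path of 19.9 kcal/mol in electronic energy above the separated molecules at ωB97M-V/def2-TZVP//B3LYP-D3(BJ)/def2-SVP in the gas phase.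

How do the two para paths stand against each other? The barrier in electronic energy above the separated molecules at ωB97M-V/def2-TZVP//B3LYP-D3(BJ)/def2-SVP in the gas phase of the exo para path and that of the endo para path lie 0.3 kcal/mol apart, which counts as about the same. In the calculation, the exo para path and the endo para path lie too close to name a winner. Across the pairing of ends, the barrier in electronic energy above the separated molecules at ωB97M-V/def2-TZVP//B3LYP-D3(BJ)/def2-SVP in the gas phase of the exo para path and that of the endo meta path lie 0.3 kcal/mol apart, which counts as about the same. Within the exo pair, from the exo meta path to the exo para path the barrier in electronic energy above the separated molecules at ωB97M-V/def2-TZVP//B3LYP-D3(BJ)/def2-SVP in the gas phase goes down by 1.2 kcal/mol, from 20.8 kcal/mol to 19.6 kcal/mol. Over the four paths the spread is a range of 1.2 kcal/mol between the lowest and the highest value of the barrier in electronic energy above the separated molecules at ωB97M-V/def2-TZVP//B3LYP-D3(BJ)/def2-SVP in the gas phase in the series.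

And the product side? In rising order of the reaction energy in electronic energy between the separate, relaxed molecules of the two sides at ωB97M-V/def2-TZVP//B3LYP-D3(BJ)/def2-SVP in the gas phase: the endo meta path, -40.8 kcal/mol, and the exo meta path, -40.8 kcal/mol, and the exo para path, -40.5 kcal/mol, and the endo para path, -40.3 kcal/mol, about the same. The gap between the two para values can only come from the conformers computed.

What sets the transition states apart? For the bonds and charges from here on, the bond orders are of Wiberg's kind, in the IAO basis and the charges are IAO charges, at B3LYP-D3(BJ)/def2-SVP. In position along the path, the transition state is early in all four paths. Do the two new bonds of one path have the same length? On the para side, C9-C2 at the transition state of the exo para path, 2.33 Å, is longer than C6-C8, 2.12 Å, and C9-C2 at the transition state of the endo para path, 2.31 Å, is longer than C6-C8, 2.16 Å. On the meta side, C6-C2 at the transition state of the exo meta path, 2.26 Å, is longer than C9-C8, 2.17 Å, and C6-C2 at the transition state of the endo meta path, 2.27 Å, is longer than C9-C8, 2.17 Å. Counted as progress along each bond, at the transition state of the exo meta path, C9-C8 and C6-C2 are about equally far along.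

That leaves the charges on the two carbons of the aldehyde's double bond, taken with the furan-bearing carbon named ahead of the other. The exo meta structure carries -0.12 e on C8 at the transition state of the exo meta path and -0.18 e on C2. The exo para structure carries -0.10 e on C8 at the transition state of the exo para path and -0.21 e on C2. The endo meta structure carries -0.13 e on C8 at the transition state of the endo meta path and -0.17 e on C2. The endo para structure carries -0.11 e on C8 at the transition state of the endo para path and -0.20 e on C2.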